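Which groups sit on the reacting atoms of `[cH:11]1[cH:3][n:5][n:10][cH:1][n:8]1.CC(=O)O[CH:6]=[CH2:9]>>CC(=O)O[C@@H:6]1[C@@H:1]2[N:10]=[N:5][C@@H:3]([CH:11]=[N:8]2)[CH2:9]1`? As drawn, from left to right, this step is a Diels-Alder reaction of an azine with an alkene.

On the alkene `[CH2:9]=[CH:6]OC(C)=O`, vinyl acetate, C6 carries one hydrogen and the acetoxy group, bound through its ester oxygen, and C9 is a methylene end with two hydrogens. On the azine `[cH:11]1[cH:3][n:5][n:10][cH:1][n:8]1`, C1 and C3 each carry one hydrogen and no other group. C1 has the ring nitrogens N10 and N8 as neighbours; C3 has N5 and C11.

How is the azine built? It is a triazine, a six-membered ring of three carbons and three nitrogens, with a hydrogen on every carbon. Going round it, the atoms run C11, C3, N5, N10, C1, N8. N5 and N10 are bonded to each other, and N8 stands alone between C1 and C11. Two atoms lie between C1 and C3 along either side of the ring.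

Which new bonds does the drawing ask for? Two bonds form: C3-C9 and C1-C6. The methylene end C9 binds to the carbon beside N5, and C6, with its acetoxy group, binds to the carbon between N10 and N8. No bond breaks, and the acetoxy group keeps all its own bonds as drawn.

Which bonds keep their atoms but change in order? C9-C6 drops to a single bond. Within the azine, N5-N10 rises to a double bond and C11-N8 rises to a double bond, while C3-N5, N10-C1, C11-C3 and C1-N8 each drop to a single bond.

What is new in the product, `CC(=O)O[C@H:6]1[CH2:9][C@@H:3]2[CH:11]=[N:8][C@H:1]1[N:10]=[N:5]2`? C1 and C3 are now bridgeheads, each bearing one hydrogen and joined by three bridges of two atoms each: the nitrogen pair N10 and N5, the pair N8 and C11, and the pair C6 and C9. C6 holds the acetoxy group and one hydrogen; C9 is a methylene group.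

B3LYP-D3(BJ)/def2-SVP for energies, geometries and harmonic frequencies alike, ideal gases at 298.15 K and 1 atm each; in this class two molecules meet at the saddle point, and barriers count from the separated molecules. From electronic to Gibbs free energy a barrier adds three changes: zero-point energy, thermal enthalpy, and entropy times minus the temperature. In electronic energy 17.1 kcal/mol, in free energy 32.3 kcal/mol: this reaction's correction comes to +15.2 kcal/mol. Two molecules become one unit at the saddle point, so free motion turns into vibration: the entropy term alone comes to +14.5 kcal/mol. Over 223 counted reactions of the class: a median of +16.0 kcal/mol, +15.1 kcal/mol to +17.0 kcal/mol for four in five; here it lies inside that range. Among these reactions a correction of +16.0 kcal/mol brought the electronic barrier to the one in free energy, within a margin of 1.0 kcal/mol, in at least four cases in five. 17.1 kcal/mol plus 16.0 kcal/mol makes 33.1 kcal/mol; computed: 32.3 kcal/mol; the gap, 0.8 kcal/mol, lies inside the margin.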